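The question is which bonds change in the step `[CH:6]1=[CH:9][O:4][CH2:2]1>>[CH:6]([CH:9]=[O:4])=[CH2:2]`, and how high its barrier stands. The reactant `[CH:6]1=[CH:9][O:4][CH2:2]1` carries hydrogen as its sole substituent: C2 bears two hydrogens, and C6 and C9 bear one each. Its ring has four atoms, linked in the order C6, C9, O4, C2 and back to C6. C6 and C9 share the carbon-carbon double bond of the ring, and the saturated carbon C2 stands next to C6 on one side and next to O4 on the other. O4 is the sole heteroatom, and it has two carbon neighbours: C9, which is a member of the double bond, and C2, which is a member of none. The step drawn here, read from left to right, is a four-electron ring opening of a 2H-oxete. Four bonds change between these atoms, and the hydrogens stay where they are drawn on all three carbons. O4-C2 breaks, and this is the one ring bond lost, so the four-membered ring opens to a chain that runs C2, C6, C9, O4. That chain keeps the three remaining ring links, and all of the change in them is a change of order. O4-C9 rises to a double bond, and C9, with its one hydrogen, is now an aldehyde carbon. C6-C2 rises to a double bond, and C2, with its two hydrogens, is now a methylene end. C9-C6 drops to a single bond, and it links the two new double bonds through C6, which keeps its one hydrogen. O4, bound to C9 alone, is the carbonyl oxygen of the product `C=CC=O`. Barriers from the reactant at its lowest located minimum, in electronic energy, in the gas phase, on geometries optimised at B3LYP-D3(BJ)/def2-SVP. From B3LYP-D3(BJ)/def2-SVP to B3LYP-D3(BJ)/def2-TZVP this step's barrier goes from 26.4 kcal/mol to 24.7 kcal/mol: by -1.7 kcal/mol. Over 206 steps of the class, computed alike, that change has a median of -1.8 kcal/mol; its middle eight tenths run from -2.4 kcal/mol to -1.3 kcal/mol: this step lies inside that span. A next step of this class computed alike: its barrier at B3LYP-D3(BJ)/def2-SVP plus the class's median, give or take 0.6 kcal/mol, is what to expect at B3LYP-D3(BJ)/def2-TZVP: it held in eight of ten or more of these steps. Tried on this step: 24.6 kcal/mol expected, 24.7 kcal/mol found at B3LYP-D3(BJ)/def2-TZVP: off by 0.1 kcal/mol, inside the allowance.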